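Which bonds change when this ether rearranges, and what sits at the reacting atoms?

Let us take it from the drawing, atom by atom. The reactant is `CC(=O)c1[c:3]([O:7][CH2:6][CH:2]=[CH2:10])[cH:1][cH:11][cH:12][cH:5]1`, an allyl aryl ether built on a benzene ring. O7 sits on ring carbon C3. One ring neighbour of C3 carries an acetyl group; the other neighbour, C1, carries a hydrogen. Beyond O7 comes the allyl chain: the methylene carbon C6, the CH carbon C2 and the terminal methylene carbon C10. The product is `CC(=O)C1=[CH:5][CH:12]=[CH:11][C@H:1]([CH2:10][CH:2]=[CH2:6])[C:3]1=[O:7]`, a cyclohexadienone with its ring ketone at C3 and the acetyl group on the ring carbon beside it.

As drawn, from left to right, this step is a Claisen-type [3,3]-sigmatropic rearrangement of an allyl vinyl or allyl aryl ether, sulfide or amine.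

C1-C10 forms and O7-C6 breaks. At the oxygen, C3-O7 rises to a double bond. Along the chain, C6-C2 rises to a double bond and C2-C10 drops to a single bond. In the ring, C1-C3 and C1-C11 each drop to a single bond, C11-C12 rises to a double bond and C12-C5 drops to a single bond. C1 in the product is a stereocentre, carrying a hydrogen and the allyl chain, joined through C10, with C6 as the chain's terminal methylene carbon.

Nothing was optimised in a solvent model: the gas-phase geometries are kept, and the energy in such a model is computed on them as they are; every barrier is taken from the reactant at its lowest located minimum; one level serves throughout, B3LYP-D3(BJ)/def2-SVP, and the energies are electronic. This step's barrier is 32.4 kcal/mol in the gas phase and 30.7 kcal/mol in a conductor-like polarizable continuum model of acetonitrile, a shift of -1.7 kcal/mol with the change of medium. Looking at all 2,229 counted steps of this class, eight of ten shifts lie from -2.1 kcal/mol to -0.2 kcal/mol, around a median of -1.2 kcal/mol; this step, itself counted, lies within that span. If a further step of this class is in question, its barrier in the gas phase less 1.2 kcal/mol stands for the one in the conductor-like model of acetonitrile, plus or minus 1.0 kcal/mol (so far does the span reach from its median); no error of a continuum model is in that margin, only the spread of the shift; at 1.0 kcal/mol the margin is over half of the median's 1.2 kcal/mol: the rule says which way the barrier shifts rather than how far. Worked through for this step, 32.4 kcal/mol less 1.2 kcal/mol equals 31.2 kcal/mol; the calculation in the conductor-like model of acetonitrile gives 30.7 kcal/mol, so that 0.5 kcal/mol lies between the two, inside the margin; with nothing taken off the gap would be 1.7 kcal/mol.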